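On seeing `[C@H]1([OH:9])Cc2c(O[C@]1(C)CCC=C(C)C)cc(cc2CCc1ccccc1)O.[C:6](C)(=O)[n+:3]1cn(C)cc1.[O-:7][C:5](=O)C>>c1ccc(CCc2c3c(cc(O)c2)O[C@](CCC=C(C)C)([C@@H]([O:9][C:6](=O)C)C3)C)cc1.[OH:7][C:5](C)=O.[n:3]1cn(cc1)C`, the forecaster thought of an activated acetyl group that would be pulled onto the ring hydroxyl. What happens here is an acyl transfer from an acyl imidazolium ion to an alcohol, with a carboxylate taking the proton. The forecaster pictured O9 attacking C6 and O7 pulling off H9 in one event. In the gas phase the partners should lie together as a tightly bound ion pair. The forecaster reasoned that part of this electrostatic hold would have to be given up as charge would flow toward neutral products. The forecaster judged that loss to be the main source of the barrier. The acetyl group should be very electrophilic, and the forecaster argued that its positive ring would pull hard on any incoming nucleophile. The hydroxyl beside the acetate was thought to be activated too. The quaternary ring carbon next to the carbinol should add a penalty. From these points the forecaster inferred one figure for the barrier.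

For the transition state the forecaster assumed that the alcohol would be a poor nucleophile until it had lost much of its proton. Acetate should be a strong base in the gas phase. The forecaster therefore expected H9 to have moved toward O7 and O9-H9 to be stretched past its normal length. The forecaster reasoned that the attack would be advanced as well, because developing alkoxide character would form the new bond quickly. The forecaster expected O9-C6 to lie between a finished ester single bond and a van der Waals contact.

OrbMol v2 (a neural network potential) gave both geometries and energies. The potential stands in for ωB97M-V/def2-TZVPD. A small network taught on similar steps at the potential's target DFT level corrected each electronic energy. For the energies, the zero is the minimum on the reactant side, in gas-phase electronic energy; at the reactant end the molecules lie together as a single complex. The calculation gives the step a 15.3 kcal/mol barrier. The blind guess of 14.0 kcal/mol for the barrier turned out 1.3 kcal/mol too low. The whole step carries a -10.5 kcal/mol reaction energy from the first minimum to the last, where the products remain together as one complex. The start is one located arrangement of the partners, in one conformer, which need not be the lowest.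

Now the bonds themselves. For these, Wiberg bond orders stem from GFN2-xTB. The bond to the ring nitrogen shows C6-N3 measuring 1.45 Å at the reactant end, and C6-N3 at 1.52 Å in the transition structure. The same bond carries a C6-N3 bond order of 0.82. On the acetate side, the pair O7 and H9 has an H9-O7 separation of 1.16 Å in the transition structure, with an H9-O7 bond order of 0.47. The acetate's own carbon-oxygen link comes with a C5-O7 bond order of 1.27. The acid formed carries H9-O7 of length 0.97 Å at the end of the path.

Next is the ester link. In the optimised structure of the ester, the two atoms stand with O9-C6 of length 1.36 Å at the path's product end. Their bond shows an O9-C6 bond order of 0.34 in the transition structure, with O9-C6 measuring 1.95 Å at the saddle. The guess of 1.70 Å for O9-C6 proved 0.25 Å too short.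

The hydroxyl bond of the substrate remains. It shows O9-H9 measuring 0.99 Å at the reactant end of the path. The same bond has an O9-H9 bond order of 0.36 at the transition state, with an O9-H9 distance of 1.25 Å at the saddle point. The forecast of 1.15 Å for O9-H9 came out 0.10 Å too short. Zero-point energy is missing from the electronic energies, and a hydrogen moves in this step. At the end of this path the imidazole has left the carbon; a shallow tetrahedral adduct on the way is not ruled out at the reference level.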